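At the reactant end of the path, before any bond has started to change, the molecule is an open chain, `C[Si](C)(C)O[C:4]([O:5][CH2:7][CH:6]=[CH2:1])=[CH2:8]`. At the other end stands `C[Si](C)(C)O[C:4](=[O:5])[CH2:8][CH2:1][CH:6]=[CH2:7]`, also an open chain, made of the same atoms in a different connection. The step drawn here, read from left to right, is a Claisen-type [3,3]-sigmatropic rearrangement of an allyl vinyl or allyl aryl ether, sulfide or amine.

Read along the reactant, the reacting atoms run C8, C4, O5, C7, C6, C1. C8 is a terminal methylene carbon, joined by a double bond to C4. C4 has three neighbours: C8, O5 and a second oxygen, which bears the trimethylsilyl group. O5 is the ether oxygen that links C4 to C7. C7 is a methylene carbon, C6 bears one hydrogen, and C1 is again a terminal methylene carbon, joined by a double bond to C6. The reactant therefore has two carbon-carbon double bonds, one at each end of this stretch, and its two end atoms, C8 and C1, are the atoms that become bonded.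

In the step one bond forms and one breaks. C8-C1 forms, a new carbon-carbon bond between the two methylene ends. O5-C7 breaks, and the allyl unit is lost from that oxygen. Four other bonds change order. C4-O5 rises to a double bond, so O5 ends as a carbonyl oxygen on C4. C7-C6 rises to a double bond, so C7 becomes the new terminal methylene carbon. C8-C4 drops to a single bond, and C6-C1 drops to a single bond.

At the product end C4 is the carbonyl carbon of a trimethylsilyl ester. It holds O5, the silyl-bearing oxygen and C8. C8 is bonded to C1, C1 to C6, and C6 to C7, so the chain ends in a terminal alkene.

The one substituent on the reacting atoms is the trimethylsilyloxy group on C4. C8, C1 and C7 carry two hydrogens each, C6 carries one, and C4 carries none. The unlabelled oxygen keeps its single bond to C4 at both ends of the path, and its silicon keeps all three methyl groups.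

At the saddle point between these ends, the reacting atoms form a ring of six atoms, in a boat shape. A path was traced from this saddle point down to both ends.

At B3LYP-D3(BJ)/def2-SVP in the gas phase: electronic energies, counted from the minimum at the reactant end of the path; a bond's progress is the share made of its change in Wiberg bond order between the path's two ends. 21.8 kcal/mol is the barrier, -34.5 kcal/mol the reaction energy. At the saddle point C8-C1 measures 2.52 Å (bond order 0.25) and O5-C7 measures 1.88 Å (bond order 0.47). 37%: so far, on the mean, the two forming and breaking bonds have come at the saddle point; over 2,092 steps of the class, computed alike, the median is 44%, and the middle eight tenths run from 37% to 54%: this step lies at the lower edge of that span. These steps split at their median reaction energy, -16.3 kcal/mol: the more downhill half has its saddle points at a median of 41%, the other half at 46%: in this class the bonds have come less far at the saddle points of the more downhill steps; this step is of the more downhill half. Three classes, computed alike and ordered by their median reaction energies, each with that median and, behind it, the median of how far the bonds have come at its saddle points: 57 steps of the kind a 1,3-dipolar cycloaddition of an azomethine imine to an alkyne: -58.7 kcal/mol, 24%; this step's own class, 2,092 steps: -16.3 kcal/mol, 44%; 200 steps of the kind a Diels-Alder reaction of an azine with an alkene: -7.0 kcal/mol, 42%. At the more reliable ωB97M-V/def2-TZVP the median reaction energy for the Diels-Alder reaction of an azine with an alkene would be about -13 kcal/mol in place of -7.0 kcal/mol.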